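We start at the phenyl ring of `c1n(Cc2ccccc2)c2C[C@H:2]([N:4]([C:6](=[O:1])[CH3:3])[CH2:5]c2n1)C(O)=O`, case A, and walk along the benzyl methylene to a nitrogen of the imidazole. That imidazole is fused to a tetrahydropyridine ring, and we follow the fusion carbon to the methylene C5, which brings us to the ring nitrogen N4. The other ring neighbour of N4 is C2, a stereocentre bearing the carboxylic acid. On N4 sits an acetyl group, with C6 bonded to O1 and to the methyl C3.

Now we draw `c1c(cc(C(F)(F)F)cc1C(F)(F)F)[C@@H](C)O[C@@H]1[C@@H](c2ccc(cc2)F)[C@@H:11]([N:7]([C:13](C)=[O:8])[CH2:12]1)[CH2:9][OH:10]`, case B. From the aryl ring with its trifluoromethyl groups we pass a methyl-bearing carbon and an ether oxygen to reach a pyrrolidine ring. We step past the ring carbon holding the fluorophenyl group to C11, which carries the hydroxymethyl arm C9-O10, and then arrive at N7. The other ring neighbour of N7 is C12, a plain methylene, and N7 also holds an acetyl group, with C13 bonded to O8.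

The two moving parts share a plan: an acetyl carbon on a ring nitrogen, flanked by a substituted ring carbon and a methylene. They part in the ring, a tetrahydropyridine against a pyrrolidine, and in the substituent, an acid on C2 against a hydroxymethyl arm on C11.

In each the step is a turn around the bond from carbon to nitrogen in a tertiary amide.

We follow each acetyl oxygen as it swings across its ring nitrogen.

The structures and energies rest on OrbMol v2, a neural network potential.

C2 and C5 of case A trade places: C2 is on the side of O1 at the outset, C5 at the finish. The torsion O1-C6-N4-C5 of case A is about -170° at the outset, 65° at the top and about 5° at the finish. At the top C2 and C5 of case A straddle the carbonyl plane and lean toward O1. At the top C6-N4 of case A comes to 1.44 Å; it is 1.37 Å at the outset and 1.37 Å at the finish. The sum of the three bond angles at N4 of case A reads about 340° at the top, against 358° at the outset and 357° at the finish. C6-O1 of case A goes from 1.22 Å at the outset to 1.20 Å at the top and to 1.22 Å at the finish.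

The measure is gas-phase electronic energy, from the starting minimum.

We now write down a climb of 19.7 kcal/mol to the saddle point for case A.

Each barrier comes from one starting conformer only.

Counted from the start, the final form of case A is 2.0 kcal/mol higher, leaving a barrier of 17.7 kcal/mol for the way back of case A.

OrbMol v2 was trained to match ωB97M-V/def2-TZVPD.

The side of O8 of case B is held by C12 at the outset and by C11 at the finish. The torsion angle O8-C13-N7-C12 of case B goes from about 10° at the outset to 60° at the top and to about 155° at the finish. At the top both groups on N7 of case B lean toward O8, one on each face of the carbonyl plane. C13-N7 of case B goes from 1.37 Å at the outset to 1.45 Å at the top and to 1.37 Å at the finish. The angle sum at N7 of case B is 359° at the outset, about 330° at the top and 353° at the finish. The group joined through C11-C9 of case B turns as well: the torsion N7-C11-C9-O10 of case B moves from about -105° through -53° at the top to about -65°. On the board we mark a saddle point 14.7 kcal/mol above the start for case B. The step of case B ends 6.4 kcal/mol above its start, with 8.3 kcal/mol for the reverse step of case B.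

Each molecule has a single computed transition state here, and more may exist.

Which acetyl group pays the dearer climb?

Case A has the higher barrier, 5.0 kcal/mol above that of case B.

We set the drawings side by side again, from the benzyl imidazole to the benzylic ether with its fluorophenyl neighbour.

The molecules differ in more than the groups next to the axis.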